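`CO[C:4](=[CH2:2])/[CH:7]=[CH:1]\[CH:8]=[CH:6]/[CH2:3]C(F)(F)F`

Take the structures and read off the groups at the reacting atoms: a trifluoromethyl group sits on C3, and a methoxy group sits on C4, right next to the methylene end C2: `CO[C:4](=[CH2:2])/[CH:7]=[CH:1]\[CH:8]=[CH:6]/[CH2:3]C(F)(F)F>>CO/[C:4]([CH3:2])=[CH:7]/[CH:1]=[CH:8]\[CH:6]=[CH:3]\C(F)(F)F`.

As drawn, from left to right, this step is a [1,7]-sigmatropic hydrogen shift.

What is the reactant? It is an open chain of seven carbons, and you can walk it in the order C2, C4, C7, C1, C8, C6, C3. Three double bonds stand in that chain, C4-C2, C1-C7 and C6-C8, with the single bonds C7-C4 and C8-C1 between them and the single bond C3-C6 at the far end.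

What does each atom carry? C2 has two hydrogens. C4 has none; it bears the methoxy group through its oxygen. C7, C1, C8 and C6 have one hydrogen each. C3 is the saturated end of the chain, with two hydrogens, one of them H3, and the trifluoromethyl group. So one substituent stands directly on the carbon bonded to H3, and the other stands on the neighbour of the carbon at the opposite end.

Which bonds change? H3-C3 breaks and H3-C2 forms, so one bond is lost and one is new. Along the chain, six bonds change their order. C4-C2 drops to a single bond, C7-C4 rises to a double bond, C1-C7 drops to a single bond, C8-C1 rises to a double bond, C6-C8 drops to a single bond, and C3-C6 rises to a double bond.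

What is new in the product? One end of the chain is now a methyl group on C4, and the other end is C3, a doubly bonded carbon that bears the trifluoromethyl group and one hydrogen.

In this class one molecule passes through the saddle point; level, geometries and harmonic frequencies: B3LYP-D3(BJ)/def2-SVP, gas phase; both barriers count from the reactant at its lowest located minimum. Added here is the change in zero-point energy, the energy that a molecule's vibrations keep even at absolute zero. In electronic energy 20.8 kcal/mol, with zero-point energy 17.7 kcal/mol: this reaction's correction comes to -3.1 kcal/mol. 333 reactions of the class are counted: their median correction is -2.6 kcal/mol, and four of five run from -3.0 kcal/mol to -2.2 kcal/mol. For a further reaction of the class: its electronic barrier less 2.6 kcal/mol, margin 0.4 kcal/mol: enough in at least four of five counted reactions. Here: 18.2 kcal/mol with the median correction, 17.7 kcal/mol by the calculation: 0.5 kcal/mol apart, outside the margin.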